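Start with the bonds to be made and broken in `CC[C:7]#[N+:1][N-:9][C:3](OC)=[CH2:2]>>CC[C:7]1=[N:1][N:9]=[C:3](OC)[CH2:2]1`. C7-C2 forms. That is the one new bond, and no bond breaks as drawn.

As drawn, from left to right, this step is a 1,5-electrocyclisation of an N-vinyl nitrile imine.

The other changes in the drawing lie along the chain. C7-N1 drops to a double bond, N9-C3 rises to a double bond, and C3-C2 drops to a single bond. The two atoms that have to meet are C7, which carries the ethyl group, and C2, the methylene end of the vinyl unit. The methoxy group sits on C3, next to C2. N1 carries the formal plus charge and N9 the formal minus; the drawn product has neither. The product is a five-membered ring.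

That leaves open questions. How close are the two closing atoms at the saddle point? How much of the new bond exists there, and how far have the bonds along the chain moved? Does charge pass between the two closing ends?

By bond order is meant the Wiberg bond order in the IAO basis, by charge the IAO charge, at B3LYP-D3(BJ)/def2-SVP.

The saddle point shows a C7-C2 distance of 2.47 Å at the transition state, against a C7-C2 distance of 1.51 Å at the product end of the path. In terms of bonding, C7-C2 has covered 24% of the way to its product bond order at the transition state, with C7-C2 with a bond order of 0.30. Along the chain, the optimised structure has C7-N1 with a bond order of 2.08, C3-C2 with a bond order of 1.48 and N9-C3 with a bond order of 1.26. Between the two nitrogens stands N9-N1 with a bond order of 1.33. The transition state is early, and along the path the bonds change in one stage.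

Now the charge on the closing ends. The calculation has a charge of 0.01 e on C7 at the reactant end of the path and a charge of -0.45 e on C2. Next comes a charge of 0.07 e on C7 at the transition state, with a charge of -0.43 e on C2.

What remains for a synthetic chemist is the cost of getting over the top, and where the step ends. The setting, unless another is named: electronic energy with zero-point energy, B3LYP-D3(BJ)/def2-TZVP//B3LYP-D3(BJ)/def2-SVP, the gas phase, with a barrier measured from the minimum at the reactant end of the path. The climb comes out as a barrier of 12.5 kcal/mol above the minimum at the reactant end of the path, in electronic energy with zero-point energy at B3LYP-D3(BJ)/def2-TZVP//B3LYP-D3(BJ)/def2-SVP in the gas phase. The closed ring lies at a -43.0 kcal/mol reaction energy between the minima at the two ends of the path, in electronic energy with zero-point energy at B3LYP-D3(BJ)/def2-TZVP//B3LYP-D3(BJ)/def2-SVP in the gas phase. For steps of this kind the more reliable ωB97M-V/def2-TZVP puts the reaction energy about 11 kcal/mol lower than B3LYP-D3(BJ)/def2-TZVP does, which would make it about -54 kcal/mol with zero-point energy for this step.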